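What happens in this reaction, `C/[N+:8]([CH2-:5])=[CH:4]\C#N.CO/[CH:9]=[CH:3]/C>>CO[C@H:9]1[CH2:5][N:8](C)[C@H:4](C#N)[C@@H:3]1C`, and how high is its barrier?

Let us read the groups on the reacting atoms straight off the drawing. The nitrogen partner, `[CH2-:5]/[N+:8](C)=[CH:4]/C#N`, holds a chain of three reacting atoms: C5, N8 and C4. C5 is a methylene end with a formal negative charge, and it carries two hydrogens and no other group. N8 stands in the middle with a methyl group and a formal positive charge, and it is drawn with a double bond to C4. C4 carries one hydrogen and the cyano group.

The methoxy partner, `C/[CH:3]=[CH:9]/OC`, has a carbon-carbon double bond between C3 and C9. C9 carries the methoxy group through its oxygen, C3 carries a methyl group, and each of these two carbons has one hydrogen.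

Now take the product, `CO[C@H:9]1[CH2:5][N:8](C)[C@H:4](C#N)[C@@H:3]1C`, and walk round its ring: C9, C5, N8, C4, C3, and back to C9. That makes a ring of five atoms, four carbons and one nitrogen. The chain of three atoms and the double bond of the methoxy partner have joined end to end. The cyano-bearing carbon C4 is now bonded to the methyl-bearing carbon C3, so C4-C3 forms. The methylene carbon C5 is now bonded to the methoxy-bearing carbon C9, so C5-C9 forms. C3-C9 drops to a single bond. N8 has three single bonds in the product, to C5, to C4 and to its methyl group, and both formal charges are gone. C5 keeps its two hydrogens, while C3, C4 and C9 keep one each. The cyano and methoxy groups pass into the product intact, and the drawing fixes a configuration at C3, C4 and C9.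

The calculation locates a saddle point of endo shape for this step. Endo and exo go by the alkene's methyl group here, and not by its ether group. How high is that pass on the way to the ring?

No structure was relaxed in a solvent: each number there rests on single points at the gas-phase geometries and is set against the gas phase; energies are electronic, at B3LYP-D3(BJ)/def2-SVP, the barrier counted from the complex of the two partners; 0.5 kcal/mol or less counts as about the same. The calculation arrives at a barrier of 8.5 kcal/mol in the gas phase. With the conductor-like model, acetonitrile raises the barrier by 1.9 kcal/mol; toluene raises it by 1.0 kcal/mol. With SMD, acetonitrile raises the barrier by 2.0 kcal/mol; toluene raises it by 0.9 kcal/mol. Which of the two continuum models is used, the conductor-like one or SMD, moves the barrier by no more than 0.5 kcal/mol for either solvent. Charges are IAO charges. The labelled atoms are C5, N8 and C4 of the nitrogen partner and C3 and C9 of the methoxy partner, and at them C4-C3 forms, C5-C9 forms and C3-C9 drops to a single bond. The labelled atoms bear 0.18 e less charge, whatever its sign, at the transition state than at the reactant end of the path. Take 100 steps computed alike whose labelled atoms bear over 0.10 e less charge, signs aside, at the transition state: acetonitrile in the conductor-like model lowers the barrier in 31 of them, leaves it about the same in 36 and raises it in 33; this step is among the 33 with the higher barrier; in SMD acetonitrile raises this step's barrier.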